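A: When someone quotes "the barrier" for this step, which number do they mean, and why do I keep seeing different ones?

B: Let us take it patiently, beginning with the reaction as drawn: `O=C1CC[N+:6](=[CH2:8])[N-:4]1.C[C:3](CC(F)F)=[O:5]>>C[C@@:3]1(CC(F)F)[N:4]2C(=O)CC[N:6]2[CH2:8][O:5]1`. In the left-hand molecule, N4 and N6 are neighbours in a ring. N4 carries the negative charge and sits next to the ring carbonyl group, while N6 carries the positive charge and is double-bonded to the methylene carbon C8. In the partner, C3 carries a methyl group and a difluoroethyl chain, and it is double-bonded to O5. Two bonds form, C8-O5 and N4-C3, and a new ring closes through them. C8-N6 drops to a single bond, and so does O5-C3. As drawn, from left to right, this step is a 1,3-dipolar cycloaddition of an azomethine imine to a carbonyl group. The saddle point we are discussing is the exo one.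

There is one saddle point here, and two things remain open. How high does it stand in each kind of energy? And from which starting point is the height counted? We need a convention before any number can be quoted: energies are given in electronic energy at ωB97M-V/def2-TZVP//B3LYP-D3(BJ)/def2-SVP in the gas phase and a barrier is counted from the separated molecules, unless something else is named. On that footing, the calculation finds a 3.2 kcal/mol barrier at ωB97M-V/def2-TZVP//B3LYP-D3(BJ)/def2-SVP in the gas phase, in electronic energy, above the separated molecules.

Now walk through the kinds of energy, keeping the separated molecules as the zero. Zero-point energy comes in with a 5.7 kcal/mol barrier at ωB97M-V/def2-TZVP//B3LYP-D3(BJ)/def2-SVP in the gas phase, in electronic energy with zero-point energy, above the separated molecules. Enthalpy comes next, with a 4.6 kcal/mol barrier at ωB97M-V/def2-TZVP//B3LYP-D3(BJ)/def2-SVP in the gas phase, in enthalpy, above the separated molecules. The step to free energy brings a 21.1 kcal/mol barrier at ωB97M-V/def2-TZVP//B3LYP-D3(BJ)/def2-SVP in the gas phase, in free energy (harmonic, 1 atm), above the separated molecules.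

Soft vibrations get a treatment of their own in the scheme after Grimme, where each vibration's entropy lies between that of a harmonic oscillator and that of a free rotor, nearer the rotor the softer the vibration, while zero-point energy and enthalpy stay harmonic. That scheme yields a 20.7 kcal/mol barrier at ωB97M-V/def2-TZVP//B3LYP-D3(BJ)/def2-SVP in the gas phase, in free energy (low modes after Grimme, 1 atm), above the separated molecules.

What about the standard state? The harmonic treatment now gives a 19.2 kcal/mol barrier at ωB97M-V/def2-TZVP//B3LYP-D3(BJ)/def2-SVP in the gas phase, in free energy (harmonic, 1 M), above the separated molecules. The Grimme treatment gives an 18.8 kcal/mol barrier at ωB97M-V/def2-TZVP//B3LYP-D3(BJ)/def2-SVP in the gas phase, in free energy (low modes after Grimme, 1 M), above the separated molecules.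

Next, the starting point. For the same saddle point, the calculation also has a 17.6 kcal/mol barrier at ωB97M-V/def2-TZVP//B3LYP-D3(BJ)/def2-SVP in the gas phase, in electronic energy, above the complex of the two partners.

How far apart do the two zeros lie? Counted from the complex of the two partners the barrier in electronic energy at B3LYP-D3(BJ)/def2-SVP in the gas phase is 17.6 kcal/mol higher than counted from the separated molecules. The depth of the complex is no sharp number here: in a double-zeta basis close partners borrow each other's basis functions, and that lowers both the complex and the transition state by a few kcal/mol against the separated molecules.

That leaves the far end of the path, where the new ring stands closed. The step has a reaction energy of -6.3 kcal/mol at B3LYP-D3(BJ)/def2-SVP in the gas phase, in electronic energy, between the minima at the two ends of the path. It also has a reaction energy of -10.9 kcal/mol at ωB97M-V/def2-TZVP//B3LYP-D3(BJ)/def2-SVP in the gas phase, in electronic energy, between the minima at the two ends of the path.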